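`COc1ccc([C:4]2=[CH:9][CH2:1][O:6][S@@:3](=O)[CH2:2]2)cc1`

C2-S3 and C1-O6 are the two bonds that have to break in `COc1ccc([C:4]2=[CH:9][CH2:1][O:6][S@@:3](=O)[CH2:2]2)cc1>>COc1ccc([C:4]([CH:9]=[CH2:1])=[CH2:2])cc1.O=[S:3]=[O:6]`. C2-C4 rises to a double bond, C9-C1 rises to a double bond, O6-S3 rises to a double bond, and C4-C9 drops to a single bond. Every one of those four is a change of order between atoms already joined.

Walking the ring as drawn, so I can redo this later: it has six members, C4, C9, C1, O6, S3, C2, and back to C4. C4 carries the para-methoxyphenyl group and is double-bonded to C9, which carries one hydrogen. C1 and C2 are both methylene carbons: C1 links C9 to O6, and C2 links C4 to S3. S3 is bonded to O6, to C2 and to a second, unlabelled oxygen, and it is a stereocentre as drawn.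

Bookkeeping with arrows: three electron pairs run round the ring. The pair of C2-S3 ends up in C2-C4, the pi pair of C4-C9 ends up in C9-C1, and the pair of C1-O6 ends up in O6-S3. The ring ends as two molecules. One is `[CH2:1]=[CH:9][C:4](=[CH2:2])c1ccc(OC)cc1`, a diene with C2, C4, C9 and C1 as its four carbons, the aryl group on C4, and C2 and C1 as its two methylene ends. The other is `O=[S:3]=[O:6]`, sulfur dioxide, which holds S3, O6 and the unlabelled oxygen. O6 goes from bridging C1 and S3 to a terminal oxygen on S3, and the stereocentre at S3 is gone. The aryl ring and the methoxy group take no part: none of their bonds changes.

The calculation treats all of this as one step, and at its saddle point the reacting atoms form a ring of six atoms, exo in shape.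

Each number in a solvent rests on single points at the gas-phase geometries, in electronic energy at B3LYP-D3(BJ)/def2-SVP, and is set against the gas phase; the barrier is counted from the minimum at the reactant end of the path; up to 0.5 kcal/mol counts as about the same. For this step the calculation finds a barrier of 17.8 kcal/mol in the gas phase. In acetonitrile the conductor-like model lowers the barrier by 0.2 kcal/mol and SMD raises it by 0.1 kcal/mol: both count as about the same as in the gas phase. In toluene the conductor-like model lowers the barrier by 0.1 kcal/mol and SMD raises it by 0.2 kcal/mol: both count as about the same as in the gas phase. Between the two solvents in the conductor-like model the barrier differs by 0.1 kcal/mol, which counts as about the same. The charges are IAO charges. The labelled atoms are C1, C2, C4, C9, S3 and O6, the ring atoms of the reactant as drawn, and at them C2-S3 and C1-O6 break, C2-C4, C9-C1 and O6-S3 gain double-bond character, and C4-C9 drops to a single bond. At the transition state the labelled atoms bear 0.20 e more charge, signs aside, than at the reactant end of the path. Of every 100 steps computed alike whose labelled atoms bear over 0.10 e more charge, signs aside, at the transition state, acetonitrile in the conductor-like model lowers the barrier in 62, leaves it about the same in 21 and raises it in 17: this step is one of the 21 with about the same barrier; in SMD acetonitrile leaves this step's barrier about the same.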